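I start with the ring of six reacting atoms in `FC(F)(F)/[CH:8]=[CH:5]/[CH:3]=[CH2:6].CN(C)C(=O)C[CH:1]=[O:2]>>CN(C)C(=O)C[C@@H:1]1[C@@H:8](C(F)(F)F)[CH:5]=[CH:3][CH2:6][O:2]1`. Going round it, I read C8, C5, C3, C6, O2, C1. Two bonds form, C8-C1 and C6-O2. The diene `[CH2:6]=[CH:3]/[CH:5]=[CH:8]/C(F)(F)F` brings C8, C5, C3 and C6, and the trifluoromethyl group stands on C8. The aldehyde brings C1 and O2. In the same step C1-O2 drops to a single bond. C8-C5 drops to a single bond, C3-C6 drops to a single bond, and C5-C3 rises to a double bond.

The one change is in the aldehyde. One member starts from `CN(C)C(=O)C[CH:1]=[O:2]`, the other from `[O:2]=[CH:1]Cc1cccnc1`. The dimethylcarbamoyl group and the 3-pyridyl group each stand on the methylene carbon joined to C1. That carbon stays outside the ring. The varied group is one carbon removed from C1.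

Does a group out there reach the barrier? Does it reach the new bonds at the transition state? Where does each reaction end? I take the barrier now. The setting, unless another is named: electronic energy, ωB97M-V/def2-TZVP//B3LYP-D3(BJ)/def2-SVP, the gas phase, with a barrier measured from the separated molecules. The members are compared by their exo transition states, and the endo ones are left out. In the calculation, from the dimethylcarbamoyl member to the 3-pyridyl member the barrier in electronic energy above the separated molecules at ωB97M-V/def2-TZVP//B3LYP-D3(BJ)/def2-SVP in the gas phase goes up by 1.4 kcal/mol, from 22.9 kcal/mol to 24.3 kcal/mol.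

Next I look at the two saddle points. By bond order is meant the Wiberg bond order in the IAO basis, by charge the IAO charge, at B3LYP-D3(BJ)/def2-SVP. Where along the path does each one stand? The transition state is central in both members.

C1 is joined to the carbon that carries the group. I ask about C8-C1, then C6-O2, then the charges on C8, C6, C1 and O2. In the optimised structures, the two members are about the same in the C8-C1 distance, the C6-O2 distance, the charge on C8, the charge on C6, the charge on C1 and the charge on O2, all at the transition state.

I move on to where the step ends. Each product is a six-membered ring with one oxygen: `CN(C)C(=O)C[C@H:1]1[O:2][CH2:6][CH:3]=[CH:5][C@@H:8]1C(F)(F)F` and `FC(F)(F)[C@@H:8]1[CH:5]=[CH:3][CH2:6][O:2][C@H:1]1Cc1cccnc1`. C5-C3 is now the double bond of the ring, and C1 carries the side chain with the varied group. By the calculation, the reaction energy in electronic energy between the separate, relaxed molecules of the two sides at ωB97M-V/def2-TZVP//B3LYP-D3(BJ)/def2-SVP in the gas phase for the 3-pyridyl member, -29.4 kcal/mol, is lower than that for the dimethylcarbamoyl member, -27.7 kcal/mol.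

One check remains. How far does the barrier gap hang on the method? Back to the barrier: the barrier in electronic energy above the separated molecules at B3LYP-D3(BJ)/def2-SVP in the gas phase for the 3-pyridyl member, 17.1 kcal/mol, is higher than that for the dimethylcarbamoyl member, 15.2 kcal/mol.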